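Start at the reactant end, with every bond still as drawn: `[H]/N=C(\C)[N@H+:8]([C:7]#C)[CH2-:4]`. N8 carries a positive charge and four substituents: a hydrogen, the amidine carbon with its methyl group, the alkyne carbon C7, and the methylene carbon C4, which holds the negative charge. Plus and minus sit on neighbouring atoms. The product is `[H]/N=C(\C)[NH:8][CH2:4][C:7]#C`, a neutral compound in which N8 still holds C4, and C4 now holds the ethynyl group.

Comparing the two drawings, only two bonds differ. C4-C7 forms. N8-C7 breaks. The ethynyl group moves from nitrogen to the carbon next door, and N8, C4 and C7 are the three atoms of the ring that the reacting atoms make at the transition state. The N8 to C4 link is there in both drawings.

For somebody who wants to know what such a charged species does, the questions are plain ones. How high is the barrier? Where on the path does the top lie? Do the two bonds change hand in hand, or does one wait for the other?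

Two conventions are needed for the walk along the path. On energies, barriers are counted from the minimum at the reactant end of the path; unless something else is named they are given in electronic energy, in the gas phase, at B3LYP-D3(BJ)/def2-SVP. On the electronic bookkeeping, the charges are IAO charges and the bond orders are of Wiberg's kind, in the IAO basis.

The place to look at the start is the triangle itself: how wide the gap from C4 to C7 is, and how firmly N8 holds the alkyne carbon. The calculation gives these values: 1% into the stretch of the path in which the bonds change, the electronic energy at B3LYP-D3(BJ)/def2-SVP in the gas phase stands at 5.1 kcal/mol above the minimum at the reactant end of the path; C4-C7 is 2.20 Å long (bond order 0.11), N8-C7 is 1.38 Å long (1.03).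

Next comes the top of the hill. Where does it lie? According to the calculation, the transition state comes at 16% of the stretch of the path in which the bonds change. For the height, the calculation gives a barrier of 7.9 kcal/mol in electronic energy above the minimum at the reactant end of the path at B3LYP-D3(BJ)/def2-SVP in the gas phase. A single-point energy on the same geometries gives a barrier of 11.0 kcal/mol in electronic energy above the minimum at the reactant end of the path at ωB97M-V/def2-TZVP//B3LYP-D3(BJ)/def2-SVP in the gas phase.

Now the question of sequence, which matters for how to picture the shift of the ethynyl group. The calculation finds that along the path N8-C7 lags behind C4-C7. As for the overall form, the path runs in two stages through a single transition state, with no minimum between them.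

What remains is the far end, where the thing to check is the grip of each neighbour on C7 and the energy of the system relative to the start. Near the product end the calculation shows that 97% into the stretch of the path in which the bonds change, the electronic energy at B3LYP-D3(BJ)/def2-SVP in the gas phase stands at -46.8 kcal/mol above the minimum at the reactant end of the path; C4-C7 is 1.44 Å long (bond order 1.06), N8-C7 is 1.92 Å long (0.18).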